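`C[n:4]1[n:3][n:2][c:1](-c2ccc(-c3ccco3)cc2)[n:6]1`

Tetrazole notes. Groups on the ring: a methyl group sits on N4, and C1 carries a benzene ring with a furan ring at its para position. N3 and N2 carry no substituent, and N6 stands between C1 and N4 in the five-membered ring.

The reaction as drawn: `C[n:4]1[n:3][n:2][c:1](-c2ccc(-c3ccco3)cc2)[n:6]1>>C[N-:4][N+:6]#[C:1]c1ccc(-c2ccco2)cc1.[N:3]#[N:2]`.

The step drawn here, read from left to right, is a loss of dinitrogen from a 2,5-disubstituted tetrazole to a nitrile imine.

The drawing has C1-N2 and N4-N3 break, so N3 and N2 leave as dinitrogen. On the right, C1 and N6 are joined by a triple bond, N4 carries the negative charge and N6 the positive one.

Before any number, a forecaster looking only at these structures would argue as follows. The forecaster reasoned that neither the aryl group on C1 nor the methyl group on N4 would help much. It reasoned that the ring would be robust, and it expected the loss of dinitrogen to cost a good deal before the strong triple bond paid back. The forecaster judged N4-N3 to be weaker than C1-N2, so it expected N4-N3 to lengthen earlier and C1-N2 to follow. It expected a single transition state in one stage, because C1-N2 would have no reason to persist once N4-N3 had largely gone. The forecaster reasoned that the reactive nitrile imine would leave the step uphill overall, so it expected a central transition state.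

Now along the path. What follows is electronic energy at B3LYP-D3(BJ)/def2-SVP in the gas phase wherever nothing else is named, with each barrier counted from the minimum at the reactant end of the path. The bond orders are of Wiberg's kind, in the IAO basis.

C1-N2 and N4-N3 are the bonds to watch: 3% into the stretch of the path in which the bonds change, the electronic energy at B3LYP-D3(BJ)/def2-SVP in the gas phase stands at 9.7 kcal/mol above the minimum at the reactant end of the path; C1-N2 is 1.38 Å long (bond order 1.26), N4-N3 is 1.45 Å long (1.16).

Where does the transition state lie? The transition state comes at 56% of the stretch of the path in which the bonds change. The blind forecast that the transition state would be central does not hold: the two breaking bonds have made 69% of their change in bond order at the transition state, on average: by that measure (under 40% early, over 60% late) it is late; where it lies on the way, in per cent of the stretch, is another measure.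

How high is it? The calculation gives a barrier of 51.8 kcal/mol in electronic energy above the minimum at the reactant end of the path at ωB97M-V/def2-TZVP//B3LYP-D3(BJ)/def2-SVP in the gas phase. The path itself shows a barrier of 43.9 kcal/mol in electronic energy above the minimum at the reactant end of the path at B3LYP-D3(BJ)/def2-SVP in the gas phase. The blind forecast of 40.0 kcal/mol for the barrier in electronic energy above the minimum at the reactant end of the path at B3LYP-D3(BJ)/def2-SVP in the gas phase came out 3.9 kcal/mol too low.

And how do N4-N3 and C1-N2 compare along the way? N4-N3 is half changed at 31% of the stretch of the path in which the bonds change; C1-N2 is half changed at 48% of that stretch. The blind forecast that N4-N3 would change before C1-N2 along the path has the numbers leaning in its favour: they put N4-N3 ahead, though not by enough on every measure for a firm call. On the shape of the path, the forecast that the path would run in one stage holds: along the path the bonds change in one stage.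

Back to the same two bonds, C1-N2 and N4-N3: 74% into the stretch of the path in which the bonds change, the electronic energy at B3LYP-D3(BJ)/def2-SVP in the gas phase stands at 39.7 kcal/mol above the minimum at the reactant end of the path; C1-N2 is 2.11 Å long (bond order 0.22), N4-N3 is 2.31 Å long (0.18).

The point at 74% of that stretch is not the path's end: its energy stands 14.6 kcal/mol above the minimum at the product end of the path. Last comes a 25.1 kcal/mol reaction energy in electronic energy between the minima at the two ends of the path at B3LYP-D3(BJ)/def2-SVP in the gas phase.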